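Let us begin at the reactant end of the path, before any bond has started to change. The step as drawn runs `CO[C:9](C(=[OH+])[C:3](C(C)(C)C)=[CH2:4])=[CH2:2]>>CO[C+:9]1C(O)=[C:3](C(C)(C)C)[CH2:4][CH2:2]1`. The step drawn here, read from left to right, is a Nazarov cyclisation.

What do you have on the left? You have a cation built on a chain of five carbons: C2, C9, a central carbon without a label, C3 and C4. The central carbon holds an oxygen through a double bond, and that oxygen bears a hydrogen and the formal positive charge, which makes this a protonated ketone. On each side of the central carbon stands an alkene. One is C2-C9, the other C3-C4.

What sits on the reacting atoms? C9 bears a methoxy group, and C3 bears a tert-butyl group. Both of these carbons are bonded directly to the central carbon. C2 and C4 are the two methylene ends of the chain, and each carries two hydrogens and no other group.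

Now, which bonds change? The two methylene ends meet, and C2-C4 forms. No bond breaks in this step. C2-C9 drops to a single bond, and C3-C4 drops to a single bond.

And what do you have on the right? The chain has closed, and the product is a ring of five carbons. Walk around it from C9: you pass the carbon that once held the protonated carbonyl oxygen, then C3, C4 and C2, and you arrive at C9 again. The former central carbon now bears a hydroxyl group, and its oxygen carries no formal charge. The one double bond drawn in the ring joins that carbon to C3, which keeps its tert-butyl group. Where is the formal positive charge now? It is drawn on C9, which keeps its methoxy group. C2 and C4 are both methylene groups of the ring, side by side.

A bond's progress is the share made of its change in Wiberg bond order from end to end of the path; the energies, electronic, in the gas phase, at B3LYP-D3(BJ)/def2-SVP, count from the minimum at the reactant end of the path. 11.8 kcal/mol up to the saddle point, -28.4 kcal/mol from end to end of the path. At the saddle point C2-C4 measures 2.30 Å (bond order 0.36). There the forming bond has come 34% of its way; in its class, 48 steps computed alike, the median is 43% and eight of ten lie between 32% and 51%: this step lies inside that span. Cut in two at their median reaction energy, -4.2 kcal/mol, these steps part so: the half with the lower reaction energies has its saddle points at a median of 36%, the other half at 48%: in this class the bonds have come less far at the saddle points of the steps with the lower reaction energies; this step is of the half with the lower reaction energies. Three classes computed alike, in the order of their median reaction energies, each with that median and with the median of how far the bonds have come at its saddle points: a 1,3-dipolar cycloaddition of a nitrile sulfide to an alkene, 662 steps: -34.8 kcal/mol, 27%; a transfer of two hydrogens from an amine borane to a carbonyl group, 148 steps: -16.1 kcal/mol, 38%; this step's class, 48 steps: -4.2 kcal/mol, 43%. On a next step of this step's class allow for 11 points to either side of the class's median: eight of ten or more of its steps lie within that; less far the lower that next step's reaction energy. At the more reliable ωB97M-V/def2-TZVP the median reaction energy for the 1,3-dipolar cycloaddition of a nitrile sulfide to an alkene would be about -45 kcal/mol in place of -34.8 kcal/mol.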